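Two bonds have to be made and none broken in `C/[CH:8]=[N+:7]1\CCC(=O)[N-:6]1.N#CC[N:5]=[CH2:3]>>C[C@H:8]1[N:7]2CCC(=O)[N:6]2[N:5](CC#N)[CH2:3]1`. C8-C3 forms and N6-N5 forms; C8-N7 drops to a single bond, and C3-N5 drops to a single bond. The step drawn here, read from left to right, is a 1,3-dipolar cycloaddition of an azomethine imine to an imine. This way round is one of two ways in which these two partners could add; calculation alone does not settle which way such partners take in an experiment.

The new ring runs through C8, N7, N6, N5 and C3, and the cyanomethyl group stays on N5. The saddle point between the two ends of the path has the exo shape. What has to be known about it? How high does it stand, and is that height one number or several, depending on what is being counted? A sceptic asks for the convention before accepting any height: here the level is ωB97M-V/def2-TZVP//B3LYP-D3(BJ)/def2-SVP in the gas phase, energies are told in electronic energy and a barrier is measured from the separated molecules, save where something else is named.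

With that fixed, the calculation finds a barrier that comes to 9.9 kcal/mol in electronic energy above the separated molecules at ωB97M-V/def2-TZVP//B3LYP-D3(BJ)/def2-SVP in the gas phase. Do motionless nuclei tell the whole story? The vibrations enter next, and the step now shows a barrier that comes to 12.0 kcal/mol in electronic energy with zero-point energy above the separated molecules at ωB97M-V/def2-TZVP//B3LYP-D3(BJ)/def2-SVP in the gas phase.

What comes after the zero-point term? The enthalpy of activation is the heat content of the transition state minus that of the separated molecules. This step has a barrier that comes to 11.0 kcal/mol in enthalpy above the separated molecules at ωB97M-V/def2-TZVP//B3LYP-D3(BJ)/def2-SVP in the gas phase.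

Does a heat term close the question? The free energy has to be asked for as well, and the computed step has a barrier that comes to 25.8 kcal/mol in free energy (harmonic, 1 atm) above the separated molecules at ωB97M-V/def2-TZVP//B3LYP-D3(BJ)/def2-SVP in the gas phase. How much hangs on the way the low modes are handled? A second treatment of them brings a barrier that comes to 26.1 kcal/mol in free energy (low modes after Grimme, 1 atm) above the separated molecules at ωB97M-V/def2-TZVP//B3LYP-D3(BJ)/def2-SVP in the gas phase.

And what of the standard state? The harmonic treatment, on the other standard state, brings a barrier that comes to 23.9 kcal/mol in free energy (harmonic, 1 M) above the separated molecules at ωB97M-V/def2-TZVP//B3LYP-D3(BJ)/def2-SVP in the gas phase. The second treatment of the low modes, on that same standard state, brings a barrier that comes to 24.2 kcal/mol in free energy (low modes after Grimme, 1 M) above the separated molecules at ωB97M-V/def2-TZVP//B3LYP-D3(BJ)/def2-SVP in the gas phase.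

Where does the step lead? The step has a reaction energy that comes to -7.9 kcal/mol in electronic energy between the minima at the two ends of the path at ωB97M-V/def2-TZVP//B3LYP-D3(BJ)/def2-SVP in the gas phase. The same step has a reaction energy that comes to -4.0 kcal/mol in electronic energy between the minima at the two ends of the path at B3LYP-D3(BJ)/def2-SVP in the gas phase.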